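`CO[C:1]1=[CH:3][CH:7]=[CH:5]C1.CCC[CH:9]=[O:2]`

What does the group on C1 of a cyclopentadiene do to the barrier when butanal adds across the diene?

Let us begin with the drawing, before any number. Take the methoxy member as the model: `CO[C:1]1=[CH:3][CH:7]=[CH:5]C1.CCC[CH:9]=[O:2]>>CCC[C@H:9]1[C@@H:5]2C[C@@:1](OC)([CH:3]=[CH:7]2)[O:2]1`. The diene is `CO[C:1]1=[CH:3][CH:7]=[CH:5]C1`, a ring of five carbons, and the aldehyde is `CCC[CH:9]=[O:2]`. C1 stands at one end of the diene and carries the methoxy group. It is double-bonded to C3 on one side, and on the other it is joined to a methylene carbon that leads round to C5, the other end of the diene. C5 carries only a hydrogen. On the aldehyde, C9 carries the propyl chain and a hydrogen, and it is double-bonded to O2.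

Two bonds form: C5-C9 and C1-O2. The reacting atoms C1, C3, C7, C5, C9 and O2 make a ring of six atoms at the transition state. As drawn, C7-C3 rises to a double bond, and C5-C7, C3-C1 and C9-O2 each drop to a single bond. The product is `CCC[C@@H:9]1[O:2][C@:1]2(OC)[CH:3]=[CH:7][C@H:5]1C2`: the five-membered ring is still there, now with a bridge of O2 and C9 between C1 and C5.

Only one thing differs from member to member, the group on C1. Beside the methoxy member stand `CC[C:1]1=[CH:3][CH:7]=[CH:5]C1` with its ethyl group, `Cl[C:1]1=[CH:3][CH:7]=[CH:5]C1` with its chlorine and `C[C:1]1=[CH:3][CH:7]=[CH:5]C1` with its methyl group. You can sort them by the atom bound to C1: a carbon in the methyl and ethyl members, an oxygen in the methoxy member, a chlorine in the chloro member. That atom sits directly on a reacting atom, the carbon that takes up O2. C5, where the other new bond closes, lies two bonds from C1 through the methylene carbon. The aldehyde is the same in all four.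

What would one guess from these drawings alone? A blind forecast was made from the structures. The forecaster reasoned that an electron-rich diene would be meeting an electron-poor carbonyl group. The forecaster argued that groups feeding density into the diene would lower the barrier, and that groups withdrawing density would raise it. The forecaster expected that the methoxy group would push density through the conjugated system to C5 and would give the lowest barrier. The methyl and ethyl groups were expected to be weak donors in the middle of the series. The forecaster judged that the ethyl member would lie slightly above the methyl member because the ethyl group would take up slightly more room. The forecaster expected that the chloro group would withdraw density and make the diene less nucleophilic, and that it would give the highest barrier.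

Now the calculation, and its terms come first: the setting, unless another is named: electronic energy, ωB97M-V/def2-TZVP//B3LYP-D3(BJ)/def2-SVP, the gas phase, with a barrier measured from the separated molecules. The blind forecast that the barriers would rise in the order the methoxy member, the methyl member, the ethyl member and the chloro member holds as far as the calculation tells them apart: in rising order of the barrier in electronic energy above the separated molecules at ωB97M-V/def2-TZVP//B3LYP-D3(BJ)/def2-SVP in the gas phase: the methoxy member, 15.2 kcal/mol; the methyl member, 18.2 kcal/mol, and the ethyl member, 18.5 kcal/mol, about the same; the chloro member, 20.9 kcal/mol. That makes a range of 5.7 kcal/mol between the lowest and the highest value of the barrier in electronic energy above the separated molecules at ωB97M-V/def2-TZVP//B3LYP-D3(BJ)/def2-SVP in the gas phase in the series.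

Next we look for a quantity that changes along with those barriers, taking one at a time. Does the reaction energy change from member to member along with the barrier? In rising order of the reaction energy in electronic energy between the separate, relaxed molecules of the two sides at ωB97M-V/def2-TZVP//B3LYP-D3(BJ)/def2-SVP in the gas phase: the ethyl member, -13.2 kcal/mol, and the methyl member, -13.0 kcal/mol, and the methoxy member, -12.7 kcal/mol, and the chloro member, -12.3 kcal/mol, about the same.

Now the transition states themselves. The charges are IAO charges and the bond orders are of Wiberg's kind, in the IAO basis, at B3LYP-D3(BJ)/def2-SVP. The transition state is central in all four members. The optimised structures have C5-C9 at 1.93 Å at the transition state of the methoxy member and C5-C9 at 1.96 Å at the transition state of the ethyl member. Beside these stand C5-C9 at 1.94 Å at the transition state of the chloro member and C5-C9 at 1.95 Å at the transition state of the methyl member. How long is the contact between C1 and O2 at that point? In rising order of the length of C1-O2 at the transition state: the chloro member, 2.10 Å, and the ethyl member, 2.10 Å, and the methyl member, 2.11 Å, about the same; the methoxy member, 2.18 Å. C5-C9 is further along than C1-O2 at the transition state of the methoxy member, and at the transition state of the chloro member, C1-O2 is less advanced than C5-C9.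

Now the charges, where the members can be set side by side. The oxygen of the aldehyde is a good place to start. In rising order of the charge on O2 at the transition state: the methoxy member, -0.54 e; the ethyl member, -0.50 e, and the methyl member, -0.50 e, and the chloro member, -0.49 e, about the same. The two atoms of the C5-C9 bond carry -0.16 e on C5 at the transition state of the methoxy member and 0.17 e on C9. Beside them stand -0.14 e on C5 at the transition state of the chloro member and 0.16 e on C9. Then comes the atom that bears the varied group. In rising order of the charge on C1 at the transition state: the chloro member, 0.11 e; the ethyl member, 0.16 e, and the methyl member, 0.16 e, about the same; the methoxy member, 0.33 e. Does the charge on C1 at the transition state go along with the barrier?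

Among the four members, in every pair that differs in both, the lower barrier in electronic energy above the separated molecules at ωB97M-V/def2-TZVP//B3LYP-D3(BJ)/def2-SVP in the gas phase goes with the more positive charge on C1 at the transition state.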